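The bonds to be made in `C[N-:6][N+:2]#[C:5]c1ccc(F)cc1.Br[C:4]#[CH:3]>>C[n:6]1[n:2][c:5](-c2ccc(F)cc2)[cH:3][c:4]1Br` are C5-C3 and N6-C4, and no bond breaks outright. As drawn, from left to right, this step is a 1,3-dipolar cycloaddition of a nitrile imine to an alkyne. The nitrile imine `C[N-:6][N+:2]#[C:5]c1ccc(F)cc1` holds a chain of three heavy atoms, C5, N2 and N6, with a triple bond C5-N2 and a single bond N2-N6. Formal charges stand on the two nitrogens: plus on N2, minus on N6. N6 carries a methyl group, and C5 carries a para-fluorophenyl ring. The alkyne `[CH:3]#[C:4]Br` has the triple bond C3-C4; C4 carries bromine and C3 carries hydrogen. The two ends of the chain, C5 and N6, are the atoms that take up new partners, and the two alkyne carbons are those partners: C5 pairs with the hydrogen-bearing C3, and N6 pairs with the bromine-bearing C4. The triple bond C5-N2 becomes a double bond in a Kekulé drawing of the product, and the triple bond C3-C4 becomes a double bond in the same drawing. N2-N6 is drawn as a single bond on both sides. The product `C[n:6]1[n:2][c:5](-c2ccc(F)cc2)[cH:3][c:4]1Br` is a neutral pyrazole: a new five-membered ring closes through C5-C3 and N6-C4, N6 bears its methyl group within that ring, C4 bears bromine, C3 hydrogen and C5 the aryl group. The formal charges of the nitrile imine are gone from the drawing. Geometries from B3LYP-D3(BJ)/def2-SVP; on them electronic energies in the gas phase, barriers from the separated molecules. 3.3 kcal/mol at B3LYP-D3(BJ)/def2-SVP, 6.7 kcal/mol at ωB97M-V/def2-TZVP: this step's barrier moves by +3.4 kcal/mol between the two. Its class, 103 steps computed alike, has a median of +3.5 kcal/mol for that change, with eight of ten from +2.6 kcal/mol to +4.8 kcal/mol: this step lies inside that span. For a next step of this class computed alike: add the class's median to the barrier at B3LYP-D3(BJ)/def2-SVP and allow for 1.3 kcal/mol: in eight of ten or more of these steps the sum lay that near the barrier at ωB97M-V/def2-TZVP. On this step itself 3.3 kcal/mol with the median added gives 6.8 kcal/mol, 0.1 kcal/mol from the 6.7 kcal/mol at ωB97M-V/def2-TZVP: within that allowance; taken as it is, the barrier at B3LYP-D3(BJ)/def2-SVP misses that at ωB97M-V/def2-TZVP by 3.4 kcal/mol; this step is itself among the 103 steps counted.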